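Start by reading the groups on the reacting atoms straight off the drawing: `[H]/N=[CH:2]\C.[H]/N=[C:9](/C)[OH:5]>>[H]/N=[C:9](C)\[C:2](C)=N\[H].[OH2:5]`. The steps of one class all share one pattern of changing bonds between the same elements; in this step a carbon-carbon bond forms, a hydrogen-oxygen bond forms, a carbon-hydrogen bond breaks and a carbon-oxygen bond breaks; the members are steps that start from two molecules, taken from a public data set and computed anew. For the class it counts which bonds change and which of them share an atom, nothing else in the molecules; no member has more than 10 non-hydrogen atoms.

What do you have on the left? One molecule is an imine: C2 carries a methyl group and the hydrogen H2, and its double bond runs to a nitrogen that bears one hydrogen. The partner is an imidic acid: C9 carries a methyl group and the hydroxyl oxygen O5, and its double bond also runs to a nitrogen that bears one hydrogen.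

Which bonds change? At C2, the bond C2-H2 breaks, and H2 moves to the oxygen, where O5-H2 forms. At C9, the bond C9-O5 breaks, and the two carbons join as C9-C2 forms. Where do these four changes meet? At the saddle point, C2, H2, O5 and C9 make up a ring of four atoms.

And what stands on the right? There are two products: water, `[OH2:5]`, built from O5, H2 and the hydrogen that O5 already carried, and the diimine `[H]/N=[C:9](C)\[C:2](C)=N\[H]`, in which C2 and C9 are bonded to each other and each bears a methyl group and a nitrogen.

Both barriers are electronic energies in the gas phase, counted from the separated molecules, on geometries from B3LYP-D3(BJ)/def2-SVP. From B3LYP/def2-SVP to B3LYP-D3(BJ)/def2-SVP this step's barrier goes from 79.2 kcal/mol to 73.5 kcal/mol: by -5.7 kcal/mol. That move has a median of -5.5 kcal/mol in its class (72 steps computed alike) and runs from -7.0 kcal/mol to -4.1 kcal/mol in eight of ten: this step lies inside that span. Add the class's median to a barrier at B3LYP/def2-SVP: in eight of ten or more of these steps the sum lay within 1.5 kcal/mol of the barrier at B3LYP-D3(BJ)/def2-SVP; on a next step of the class allow for as much. This step's own barriers, 79.2 kcal/mol at B3LYP/def2-SVP and 73.5 kcal/mol at B3LYP-D3(BJ)/def2-SVP, differ by 5.7 kcal/mol; adding the median gives 73.7 kcal/mol and leaves 0.2 kcal/mol: within the allowance. This step belongs to the 72 steps counted.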